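`C[N:6]1[C:9](=[O:8])[C:4](=O)[C:5](OC(F)(F)F)=[C:1]1C(F)(F)F`

N6 carries a methyl group and stands in a five-membered ring between C1 and C9. C9 is a carbonyl carbon bearing O8, and its other ring neighbour is C4, a second carbonyl carbon. C4 is joined to C5, which bears a trifluoromethoxy group. C5 is double-bonded to C1, which bears a trifluoromethyl group and is bonded back to N6. The step as drawn is `C[N:6]1[C:9](=[O:8])[C:4](=O)[C:5](OC(F)(F)F)=[C:1]1C(F)(F)F>>C/[N:6]=[C:1](\C(F)(F)F)[C:5](OC(F)(F)F)=[C:4]=O.[C-:9]#[O+:8]`.

The step drawn here, read from left to right, is a loss of carbon monoxide from a pyrrole-2,3-dione to an imidoylketene.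

Which bonds change? N6-C9 breaks and C9-C4 breaks, and C9 leaves with O8 as carbon monoxide. N6-C1 rises to a double bond, C4-C5 rises to a double bond, C9-O8 rises to a triple bond, and C5-C1 drops to a single bond. C4 keeps its own oxygen and ends as the central carbon of the ketene.

What should the overall energy change be? The forecaster reasoned that the two adjacent carbonyl groups would burden the reactant. Carbon monoxide should help as a stable small molecule. Against that, the amide link at N6 would be sacrificed, and the ketene would be a costly group to make. The forecaster concluded that the electronic energy would end uphill.

And the barrier? The forecaster pictured a single concerted motion. It reasoned that an amide bond and a carbon-carbon bond would break together. Conjugation would develop only at the transition state, and the amide stabilisation would go early in the motion. Bringing the methyl group into its place on the imine should add to the cost.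

How high is the climb in the calculation? Unless something else is named, barriers are counted from the reactant at its lowest located minimum and given in electronic energy, in the gas phase, at ωB97M-V/def2-TZVP//B3LYP-D3(BJ)/def2-SVP. The calculation gives the step a barrier of 46.3 kcal/mol above the reactant at its lowest located minimum, in electronic energy at ωB97M-V/def2-TZVP//B3LYP-D3(BJ)/def2-SVP in the gas phase. The blind forecast of 34.0 kcal/mol for the barrier in electronic energy above the reactant at its lowest located minimum at ωB97M-V/def2-TZVP//B3LYP-D3(BJ)/def2-SVP in the gas phase came out 12.3 kcal/mol too low.

From where else can the climb be counted? The reactant end of the path is a starting point of its own. From there the step shows a barrier of 46.3 kcal/mol above the minimum at the reactant end of the path, in electronic energy at ωB97M-V/def2-TZVP//B3LYP-D3(BJ)/def2-SVP in the gas phase.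

What does the level of theory do to this one saddle point? Keeping the structures of the saddle point and of the minima on both sides as B3LYP-D3(BJ)/def2-SVP gave them, the barrier in electronic energy above the reactant at its lowest located minimum in the gas phase is 49.3 kcal/mol at B3LYP-D3(BJ)/def2-SVP, 46.9 kcal/mol at B3LYP/6-31G(d), 46.6 kcal/mol at B3LYP-D3(BJ)/6-31G(d), 58.0 kcal/mol at PBE0-D3(BJ)/def2-SVP and 46.3 kcal/mol at ωB97M-V/def2-TZVP. Three shifts can be read against the level of the geometry. In electronic energy in the gas phase, the change from B3LYP-D3(BJ)/def2-SVP to B3LYP/6-31G(d)//B3LYP-D3(BJ)/def2-SVP lowers the barrier, counted from the reactant at its lowest located minimum, by 2.4 kcal/mol. Likewise, in electronic energy in the gas phase, the change from B3LYP-D3(BJ)/def2-SVP to B3LYP-D3(BJ)/6-31G(d)//B3LYP-D3(BJ)/def2-SVP lowers the barrier, counted from the reactant at its lowest located minimum, by 2.7 kcal/mol. Last, in electronic energy in the gas phase, the change from B3LYP-D3(BJ)/def2-SVP to PBE0-D3(BJ)/def2-SVP//B3LYP-D3(BJ)/def2-SVP raises the barrier, counted from the reactant at its lowest located minimum, by 8.7 kcal/mol.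

Where does the step lead? The path shows a 42.0 kcal/mol reaction energy between the minima at the two ends of the path, in electronic energy at B3LYP-D3(BJ)/def2-SVP in the gas phase. It also shows a 33.2 kcal/mol reaction energy between the minima at the two ends of the path, in electronic energy at ωB97M-V/def2-TZVP//B3LYP-D3(BJ)/def2-SVP in the gas phase. The products come with a 33.3 kcal/mol reaction energy between the separate, relaxed molecules of the two sides, in electronic energy at ωB97M-V/def2-TZVP//B3LYP-D3(BJ)/def2-SVP in the gas phase. The blind forecast of 7.0 kcal/mol for the reaction energy in electronic energy between the separate, relaxed molecules of the two sides at ωB97M-V/def2-TZVP//B3LYP-D3(BJ)/def2-SVP in the gas phase came out 26.3 kcal/mol too low.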